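Bonds to make and break, read off `COC(=O)c1ncc[c:4](=[O:7])[nH:8]1.[OH2:1]>>COC(=O)c1ncc[c:4]([OH:7])[n:8]1.[OH2:1]`: H8-O1 and O7-H1 form, H8-N8 and O1-H1 break. The step drawn here, read from left to right, is a tautomerisation by a 1,3-proton shift over one relay molecule. Partner A is `COC(=O)c1ncc[c:4](=[O:7])[nH:8]1`, which bears H8, C4, O7 and N8, and partner B is `[OH2:1]`, which bears O1 and H1.

Structure notes. The ring of partner A has six atoms, two of them nitrogens, and an ester group sits on the ring carbon between those nitrogens. N8 is one of the two, bonded to that ester-bearing carbon and to C4, and C4 carries O7. C4-O7 is drawn double on the left and single on the right, so it drops to a single bond. Two hydrogens move: H1 goes from O1 to O7, and H8 goes from N8 to O1. Partner B ends as the same molecule, with the former H8 on O1 in place of H1.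

Open questions. How long are the four bonds at the saddle point? How far has each one come? Do the two hydrogen transfers run as one motion or apart? What does it cost to get there, and where does the step end?

Geometry goes first: the optimised structure has lengths of 1.12 Å for H8-O1 and 1.40 Å for O7-H1 and 1.43 Å for H8-N8 and 1.09 Å for O1-H1 at the transition state. The saddle point carries a single imaginary frequency of 908i cm-1, and H8-N8 makes up 40% of the stretching of the four forming and breaking bonds in the imaginary mode.

Now progress. Bond orders are Wiberg bond orders in the IAO basis and charges are IAO charges, at B3LYP-D3(BJ)/ma-def2-SVP (with p functions on hydrogen). Looking at each hydrogen in turn, the bond order of H8-N8 at the transition state, 0.35, is smaller than that of O1-H1, 0.57, and the bond order of O7-H1 at the transition state, 0.30, is smaller than that of H8-O1, 0.52. For H8, H8-O1 has made 64% of its change in bond order at the transition state, and H8-N8 has made 63% of its change in bond order. For H1, O7-H1 has made 33% of its change in bond order, and O1-H1 has made 34% of its change in bond order. O1-H1 and O7-H1 are about equally far along at the transition state, and along the path O7-H1 and O1-H1 change together. The old double bond shows a C4-O7 bond order of 1.38 at the transition state. On average the four forming and breaking bonds stand at 48% of their change in bond order, and the saddle point is central. The path has a single stage.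

Which partner gives electrons at the saddle point? Here partner B has given up 0.16 e of charge at the transition state, and partner A has taken up 0.16 e of charge at the transition state.

On to energies. For these, the level here is ωB97M-V/def2-TZVP//B3LYP-D3(BJ)/ma-def2-SVP (with p functions on hydrogen) in a conductor-like polarizable continuum model of water and the kind of energy free energy (harmonic, 1 atm), save where another is named; a barrier is measured from the complex of the two partners; the geometries were optimised in that medium too. What does bending each partner into shape cost? The electronic distortion energy of partner A at B3LYP-D3(BJ)/ma-def2-SVP (with p functions on hydrogen) in a conductor-like polarizable continuum model of water, 44.3 kcal/mol, is larger than that of partner B, 7.9 kcal/mol. Against that cost stands an electronic interaction energy of -43.2 kcal/mol between the two distorted partners at the transition state at B3LYP-D3(BJ)/ma-def2-SVP (with p functions on hydrogen) in a conductor-like polarizable continuum model of water. How high is the climb? The calculation finds a barrier in free energy (harmonic, 1 atm) above the complex of the two partners at ωB97M-V/def2-TZVP//B3LYP-D3(BJ)/ma-def2-SVP (with p functions on hydrogen) in a conductor-like polarizable continuum model of water that comes to 13.8 kcal/mol. The step ends at a reaction energy of 2.8 kcal/mol in free energy (harmonic, 1 atm) between the minima at the two ends of the path at ωB97M-V/def2-TZVP//B3LYP-D3(BJ)/ma-def2-SVP (with p functions on hydrogen) in a conductor-like polarizable continuum model of water.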